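`C[N+:7]([B-:3](F)(F)[CH2:4][C:1](c1cccc(C#N)c1)=[CH2:9])=[CH2:2]>>C[N:7]([B:3](F)F)[CH2:2][CH2:9][C:1](c1cccc(C#N)c1)=[CH2:4]`

`C[N+:7]([B-:3](F)(F)[CH2:4][C:1](c1ccccc1F)=[CH2:9])=[CH2:2]>>C[N:7]([B:3](F)F)[CH2:2][CH2:9][C:1](c1ccccc1F)=[CH2:4]`

The pair shown is made of two reactions of a single class: each time, from left to right as drawn, a transfer of the allyl group from boron to the imine carbon within the adduct of an allylborane with an imine, over a ring of six, giving an aminoborane.

The 3-cyanophenyl member and the 2-fluorophenyl member have one frame in common. On the left-hand side of each, the nitrogen N7 carries a methyl group and a formal positive charge, is double-bonded to the methylene carbon C2 and is single-bonded to the boron B3. B3 carries two fluorines and a formal negative charge, and its remaining bond goes to the methylene carbon C4. C4 is joined to C1, and C1 is double-bonded to the methylene end C9. The atoms C2, N7, B3, C4, C1 and C9 thus make an open chain with C2 and C9 at its ends. The right-hand side of each is a neutral aminoborane, with no formal charge on N7 or B3. In it C9-C2 forms and C4-B3 is lost. N7-C2 drops to a single bond, C1-C9 drops to a single bond, and C1-C4 rises to a double bond, which makes C4 the methylene end. The one group changed is the aryl group on C1, and on both sides it sits directly on that atom, whose bonds change. In the 3-cyanophenyl member the cyano group stands on the benzene ring, two ring bonds away from the carbon bound to C1. In the 2-fluorophenyl member the fluorine stands on the ring atom next to that carbon.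

A difference of 1.0 kcal/mol or less is too close to call; above that, the lower reaction energy is the more negative or less positive one; structures are not part of the comparison: reactants and products are those optimised at B3LYP-D3(BJ)/def2-SVP for both levels; right-hand side less left-hand side, taken between the reactant and the product, each at its lowest located minimum: that is either member's reaction energy; only the level changes; the reaction energies stay electronic and in the gas phase. The 3-cyanophenyl member has a reaction energy of -23.4 kcal/mol at B3LYP/def2-SVP, the 2-fluorophenyl member one of -25.5 kcal/mol: the 2-fluorophenyl member is lower in reaction energy by 2.1 kcal/mol. For the reaction energy at B3LYP-D3(BJ)/def2-SVP the calculation returns -24.0 kcal/mol for the 3-cyanophenyl member and -25.1 kcal/mol for the 2-fluorophenyl member; the difference comes to 1.1 kcal/mol, and the lower value belongs to the 2-fluorophenyl member. On paper, the 2-fluorophenyl member's reaction forwards and the 3-cyanophenyl member's backwards add up to an exchange, whose energy is the 2-fluorophenyl member's reaction energy less the 3-cyanophenyl member's. The 3-cyanophenyl member's reaction energy shifts by -0.6 kcal/mol between B3LYP/def2-SVP and B3LYP-D3(BJ)/def2-SVP; the 2-fluorophenyl member's shifts by +0.4 kcal/mol; the difference was -2.1 kcal/mol and becomes -1.1 kcal/mol: a change of 1.0 kcal/mol. For this class the count runs over 182 pairs, which draw on 134 reactions: signs aside, the median is 0.6 kcal/mol for a reaction energy's shift and 0.6 kcal/mol for a difference's change, and 1.5 kcal/mol bounds the change in eight pairs out of ten; of 123 pairs with a lower member at B3LYP/def2-SVP, that member is still the lower at B3LYP-D3(BJ)/def2-SVP in 85, the other one in 3, and the call is too close in 35; this pair was itself counted for the class. In the case of one more pair from this class, take the difference at B3LYP-D3(BJ)/def2-SVP to be its value at B3LYP/def2-SVP: within 1.5 kcal/mol of that value eight times out of ten; the lower member stays the lower in 85 of 123 pairs that can be ranked; single reaction energies are shifted no more than differences in this class: 0.6 kcal/mol against 0.6 kcal/mol in the median; the counts compare one setting with the other and give no verdict on either level. Held against that rule, this pair's difference changes by 1.0 kcal/mol, within the rule's 1.5 kcal/mol; at B3LYP/def2-SVP as at B3LYP-D3(BJ)/def2-SVP, the lower reaction energy belongs to the 2-fluorophenyl member.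

How often such an estimate holds was counted on some computed cases of the class; for further cases it may hold less often.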